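What goes on at the ring carbon when this isocyanide turns into a nitrile, and how high is the barrier on the way?

Let us start at the reactant end of the path, with the molecule itself, `[C-:5]#[N+:7][c:3]1cccc(C2OCCO2)c1`, and read it atom by atom. There is a benzene ring, and on one of its carbons, C3, sits the isocyanide group: C3 is bonded to N7, and N7 is joined by a triple bond to the terminal carbon C5. One ring carbon further round, past a single ring position, the benzene ring carries a second substituent. This is a five-membered ring of two oxygen atoms and three carbon atoms, and both oxygens are bonded to the carbon that is attached to the benzene ring. None of its atoms has a label, and none of its bonds changes in the reaction as drawn.

Now put the two sides next to each other: `c1cc(C2OCCO2)c[c:3]([N+:7]#[C-:5])c1>>c1cc(C2OCCO2)c[c:3]([C:5]#[N:7])c1`. Compare the labels with care. On the left, C3 is bonded to N7. On the right, C3 is bonded to C5. So C3-C5 forms and C3-N7 breaks, and those are the two bonds that change. A carbon-nitrogen triple bond is drawn on both sides, and the drawing shows the same two atoms attached to the ring through the other end.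

As drawn, from left to right, this step is a rearrangement of an isocyanide to a nitrile.

The drawing leaves several things open, so let us put them as questions. How high does the energy stand along the way? Where on the path does the transition state lie? At what point of the path is each of the two bonds half changed? And how do the two ends of the path compare?

Two conventions come in here. What follows is electronic energy at B3LYP-D3(BJ)/def2-SVP in the gas phase wherever nothing else is named, with each barrier counted from the minimum at the reactant end of the path. Further, the bond orders are of Wiberg's kind, in the IAO basis and the charges are IAO charges.

The atoms to watch are C3, N7 and C5, and for each of the two changing bonds there is a length and a bond order to read. Take a place close to the start of the stretch where these bonds change. 4% into the stretch of the path in which the bonds change, the electronic energy at B3LYP-D3(BJ)/def2-SVP in the gas phase stands at 20.0 kcal/mol above the minimum at the reactant end of the path; C3-C5 is 2.27 Å long (bond order 0.06), C3-N7 is 1.43 Å long (0.96).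

Next, look for the midpoint of each bond. C3-C5 is half changed at 54% of the stretch of the path in which the bonds change, and C3-N7 is half changed at 57% of that stretch.

Then comes the question of the highest point. The transition state comes at 63% of that stretch. Judged by how far the bond changes have come, the transition state is late. The calculation places the climb to this transition state at a 42.1 kcal/mol barrier in electronic energy above the minimum at the reactant end of the path at B3LYP-D3(BJ)/def2-SVP in the gas phase, right beside a 37.2 kcal/mol barrier in electronic energy above the minimum at the reactant end of the path at ωB97M-V/def2-TZVP//B3LYP-D3(BJ)/def2-SVP in the gas phase. The path has a single stage.

Now go over to the far side of the transition state and read the same two bonds at C3 once more, at the close of the stretch. 100% into the stretch of the path in which the bonds change, the electronic energy at B3LYP-D3(BJ)/def2-SVP in the gas phase stands at 19.7 kcal/mol above the minimum at the reactant end of the path; C3-C5 is 1.48 Å long (bond order 1.00), C3-N7 is 2.23 Å long (0.05). The point at 100% of that stretch is not the path's end: its energy stands 38.9 kcal/mol above the minimum at the product end of the path. Overall, the step shows a -19.2 kcal/mol reaction energy in electronic energy between the minima at the two ends of the path at B3LYP-D3(BJ)/def2-SVP in the gas phase.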